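The forecaster saw the structures, the bonds that change and what was asked. It saw no number. I begin with the same drawing: `s1c(N(C(NC(=O)c2ccco2)=S)[C:2](=[O:4])[O:7][C:9]([CH3:6])(C)C)c(C(N)=O)c2CCCc21>>[CH2:6]=[C:9](C)C.c1(ccco1)C(NC(N(c1c(c2CCCc2s1)C(N)=O)[C:2]([OH:4])=[O:7])=S)=O`. As drawn, the step is a loss of isobutene from a tert-butyl carbamate.

I read the drawing before anything else. C9 is a tertiary carbon, and it carries O7. O7 sits on C2, and C2 is double-bonded to O4. H6 sits on C6, a methyl carbon on C9. C2 also carries a nitrogen. That nitrogen bears a fused thiophene ring and a thiocarbonyl group, and the thiocarbonyl carbon leads through a second nitrogen to a furoyl group. In the products the former H6 sits on O4, so O4-H6 forms, C9-O7 breaks and C6-H6 breaks. C2-O4 turns into a single bond. O7-C2 becomes a double bond, and C9-C6 becomes double. I commit to that reading.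

Now the forecaster. It pictured O4 reaching back for H6 on C6. It reasoned that positive charge would gather on C9 and that the tertiary centre would stabilise it. It thought the nitrogen would donate less into C2 because its lone pair would be shared with the thiocarbonyl and the ring. That should make the departing fragment a better leaving group and lower the barrier somewhat. It expected a slightly weaker base at O4 to offset part of that gain. It reasoned that charge separation in the gas phase would get no help. It also thought an electronic energy would run above a real activation energy because a carbon-hydrogen stretch would be lost. For the hydrogen it reasoned that the transfer would be fairly advanced because the cation-like fragment would be very acidic and the carboxylate-like oxygen would be a good acceptor. It expected C6-H6 to be stretched and the forming O4-H6 bond to be the longer of the two.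

Now I turn to the calculation. Energies are gas-phase electronic energy, measured from the starting minimum. OrbMol v2 (a neural network potential) provided both geometries and energies. The potential stands in for ωB97M-V in def2-TZVPD. A small network taught on like steps at the potential's target DFT level adjusted the electronic energies and left the geometries unchanged.

How high is the step? It has a barrier of 33.0 kcal/mol. The blind guess of 35.0 kcal/mol for the barrier turned out 2.0 kcal/mol too high. Across the whole step I note an energy change of 7.3 kcal/mol between the minima at either end, where the products lie together as one complex. A single starting conformer stands behind the barrier.

Now the saddle point, bond by bond. C9-O7 is my opening question. I find C9-O7 at 1.48 Å at the start of the path and a C9-O7 distance of 2.33 Å in the transition structure. GFN2-xTB supplied the Wiberg bond orders. That bond shows a bond order of 0.11 for C9-O7 in the transition structure. Around C2 the calculation places a bond order of 1.42 for C2-O4 and a bond order of 1.46 for O7-C2. The alkene carbons show a bond order of 1.38 for C9-C6. On H6 I read a bond order of 0.57 for C6-H6 beside a bond order of 0.23 for O4-H6.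

Now the distance on the carbon side. I read a C6-H6 distance of 1.09 Å at the reactant end and a C6-H6 distance of 1.23 Å at the saddle point. The guess of 1.28 Å for C6-H6 proved 0.05 Å too long.

The oxygen side remains. The computed structures give an O4-H6 separation of 0.98 Å at the product end of the path and an O4-H6 distance of 1.46 Å in the transition structure. The forecast of 1.38 Å for O4-H6 proved 0.08 Å too short. The electronic energies contain no zero-point energy, while a hydrogen moves in this step. Not drawn is a hydrogen bond at all three points, from a hydrogen on nitrogen to O7.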